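Start with the groups on and next to the reacting atoms, as the drawing has them: `CC/[CH:7]=[CH:8]/COC/[CH:1]=[CH:2]/[CH:5]=[CH2:9]>>CC[C@H:7]1[CH2:9][CH:5]=[CH:2][C@H:1]2COC[C@@H:8]21`. The step drawn here, read from left to right, is an intramolecular Diels-Alder reaction.

One open chain carries both reacting parts. At one end stands a terminal methylene, C9, double-bonded to C5. C5 is joined by a single bond to C2, and C2 is double-bonded to C1, so these four carbons make up the diene. C9 bears two hydrogens, while C5 and C2 bear one hydrogen each and no substituent. C1 bears one hydrogen and a methylene group that leads to the ether oxygen. A second methylene on the other side of that oxygen leads to C8, so the tether between C1 and C8 has three atoms. C8 is double-bonded to C7, and this is the second reacting double bond. C7 carries one hydrogen and an ethyl group; C8 carries one hydrogen and the tether.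

Two bonds form in this step. C9-C7 forms between the methylene end of the diene and the carbon with the ethyl group. C1-C8 forms between the two carbons that hold the tether. C9-C5 drops to a single bond, C2-C1 drops to a single bond, and C7-C8 drops to a single bond. C5-C2 rises to a double bond.

The product, `CC[C@H:7]1[CH2:9][CH:5]=[CH:2][C@H:1]2COC[C@H:8]12`, has a new six-membered carbon ring and a new five-membered ring made of C1, C8, the two methylenes and the oxygen. The two rings share C1 and C8. C9 is now a ring methylene, and C7, C1 and C8 are drawn as stereocentres.

Electronic energies in the gas phase, barriers from the reactant at its lowest located minimum; both levels on geometries from B3LYP-D3(BJ)/def2-SVP. From B3LYP-D3(BJ)/def2-SVP to ωB97M-V/def2-TZVP this step's barrier goes from 24.7 kcal/mol to 29.0 kcal/mol: by +4.3 kcal/mol. In its class, 329 steps computed alike, the same change comes to +5.0 kcal/mol in the median and to between +4.1 kcal/mol and +6.1 kcal/mol in eight of ten: this step lies inside that span. What to allow for on a next step of this class computed alike: 1.1 kcal/mol around the barrier at B3LYP-D3(BJ)/def2-SVP with the class's median added, as in eight of ten or more of these steps. Tried on this step: 29.7 kcal/mol expected, 29.0 kcal/mol found at ωB97M-V/def2-TZVP: off by 0.7 kcal/mol, inside the allowance.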